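`[Pd+:6]([c:4]1ccc(/C=C/C(=N\O)c2ccc(C)cc2)cc1)(<-[P:5](C)(C)c1ccccc1)<-[OH:2][B-:3]1([c:1]2ccc(F)cc2)OCCO1`

Across this step the aryl group stays on Pd6 through C4, its ring carrying an alkenyl chain that ends in an oxime carbon bearing a methylphenyl ring. The ring of B3, closed by an ethylene bridge between its oxygens, also stays intact, and O2 remains bonded to both Pd6 and B3. The step is drawn here: `[Pd+:6]([c:4]1ccc(/C=C/C(=N\O)c2ccc(C)cc2)cc1)(<-[P:5](C)(C)c1ccccc1)<-[OH:2][B-:3]1([c:1]2ccc(F)cc2)OCCO1>>[Pd:6]([c:4]1ccc(/C=C/C(=N\O)c2ccc(C)cc2)cc1)(<-[P:5](C)(C)c1ccccc1)([c:1]1ccc(F)cc1)<-[OH:2][B:3]1OCCO1`

What happens here is an aryl transfer from boron to palladium (a transmetalation). This is one step of the cycle, from a complex taken as formed. Pd6 carries dimethylphenylphosphine through P5. In the starting form, B3 holds O2, the ring oxygens and the fluorophenyl group through C1, and it carries the negative charge, while Pd6 carries the positive charge. In the final form the fluorophenyl group sits on Pd6, B3 keeps O2 and the ring oxygens, and both centres are neutral. One bond is made, Pd6-C1, and one is lost, C1-B3.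

The drawing leaves the geometry open. How far apart do Pd6 and C1 stand along the way, and how far has C1 left B3 at the top of the barrier? In the starting form Pd6-C1 is 2.34 Å, at the top of the barrier 2.14 Å, in the final form 2.05 Å. C1-B3 goes from 1.64 Å in the starting form to 2.02 Å at the top of the barrier. In the starting form the angle Pd6-C1-B3 is 86°, at the top of the barrier 75°. Which atoms face each other around Pd6, and what becomes of the bonds that stay? Around Pd6, C1 faces P5 and O2 faces C4 at the top of the barrier. The angle P5-Pd6-C1 goes from 177° at the top of the barrier to 175° in the final form. Pd6-P5 reads 2.28 Å at the top of the barrier, against 2.22 Å in the starting form and 2.35 Å in the final form. Pd6-C4 goes from 1.98 Å in the starting form to 1.98 Å at the top of the barrier and to 1.97 Å in the final form.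

What does the passage cost, and where does it end in energy? Energies are electronic, for the gas phase, and a barrier counts from the starting minimum; a free energy is named as such. The level is a learned one: OrbMol v2, a neural network potential that copies ωB97M-V/def2-TZVPD; only one starting conformer was followed. The transfer crosses a barrier of 12.3 kcal/mol in electronic energy. The same passage carries a free energy barrier of 10.9 kcal/mol at 298 K, low modes after Grimme. Start and end differ by 0.3 kcal/mol in electronic energy and count as level. The free energy of the step comes to -0.2 kcal/mol.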